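`O=[S:6]1(=O)[CH2:4][CH:7]=[CH:8][C@H:1]1Cl>>O=[S:6]=O.Cl/[CH:1]=[CH:8]/[CH:7]=[CH2:4]`

`O=[S:6]1(=O)[CH2:4][CH:7]=[CH:8][C@H:1]1c1ccc(Br)cc1>>O=[S:6]=O.Brc1ccc(/[CH:1]=[CH:8]/[CH:7]=[CH2:4])cc1`

Read from left to right, both reactions drawn here are of one class: each is a cheletropic loss of sulfur dioxide from a 3-sulfolene to a diene.

The chloro member and the 4-bromophenyl member share one ring of five atoms and one set of bond changes. Around that ring, S6 carries two oxygens and is bonded to C4 and C1; C4 is a methylene carbon joined to C7; C7 is double-bonded to C8; and C8 is joined to C1, which carries one hydrogen and one further group. Two bonds break, C4-S6 and C1-S6, and S6 departs with both its oxygens. No bond forms between atoms that were apart in the reactant. Within the carbon chain, C4-C7 rises to a double bond, C8-C1 rises to a double bond, and C7-C8 drops to a single bond. The one group that is changed stands on C1, an atom that loses a bond to S6: a chlorine atom in the chloro member, and in the 4-bromophenyl member a benzene ring attached through the carbon para to its bromine. C4, the other carbon bonded to S6, carries two hydrogens. The products are sulfur dioxide and an open-chain diene running C4, C7, C8, C1, with the changed group on its end carbon C1.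

Each structure is optimised at B3LYP-D3(BJ)/def2-SVP, and the harmonic frequencies are computed on it at the same level; the two barriers have one kind of zero: the reactant at its lowest located minimum; every barrier below is computed at B3LYP-D3(BJ)/def2-SVP in the gas phase; gaps of 1.0 kcal/mol or less are left uncalled; for the free energies every molecule counts as an ideal gas at 1 atm and 298.15 K.

In electronic energy, the chloro member has a barrier of 16.6 kcal/mol and the 4-bromophenyl member one of 15.7 kcal/mol: the two lie 0.9 kcal/mol apart, too close to call.

The barriers in free energy are 14.1 kcal/mol for the chloro member and 12.9 kcal/mol for the 4-bromophenyl member, a gap of 1.2 kcal/mol with the 4-bromophenyl member as the lower.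

Between electronic energy and free energy the two barriers move by -2.5 kcal/mol (the chloro member) and -2.8 kcal/mol (the 4-bromophenyl member): the gap (the 4-bromophenyl member's barrier less the chloro member's) goes from -0.9 kcal/mol to -1.2 kcal/mol and so moves by 0.3 kcal/mol.

Across 397 counted pairs of 293 reactions in this class, a gap moves by 0.4 kcal/mol in the median where a barrier moves by 2.5 kcal/mol (sizes alone), and by 1.2 kcal/mol or less in eight pairs of ten; among the 225 pairs with a called gap in electronic energy the order is the same in free energy for 179, the other way round for none and too close to call for 46; this pair is one of those counted.

With a further pair of the class in view, the gap in electronic energy stands for the gap in free energy, give or take 1.2 kcal/mol in eight cases of ten; against a gap's 0.4 kcal/mol, a barrier's own median move is 2.5 kcal/mol: twice as much or more; these numbers leave aside how near the harmonic treatment comes to the truth.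

This pair's own move of the gap, 0.3 kcal/mol, lies within the 1.2 kcal/mol of eight in ten; in electronic energy the two are too close to call; in free energy the 4-bromophenyl member has the lower barrier.

How often such an estimate holds was counted on some computed cases of the class; for further cases it may hold less often.

Outside that comparison, on the same geometries, the more reliable ωB97M-V/def2-TZVP gives electronic barriers of 30.3 kcal/mol for the chloro member and 29.4 kcal/mol for the 4-bromophenyl member.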